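`COC(=O)C[S@:7](=[O:3])[S:1][CH3:2]>>COC(=O)C[S:7][OH:3].[S:1]=[CH2:2]`

`Brc1ccc([S@:7]([S:1][CH3:2])=[O:3])cc1>>[CH2:2]=[S:1].Brc1ccc([S:7][OH:3])cc1`

Read from left to right, both reactions drawn here are of one class: each is a syn elimination of a thiosulfinate over five centres, giving a thiocarbonyl compound and a sulfenic acid.

In the (methoxycarbonyl)methyl member and the 4-bromophenyl member alike, the reactant is a thiosulfinate with one reacting core: a methyl carbon C2 bonded to S1, S1 bonded to S7, and S7 double-bonded to the oxygen O3. H2 is one of the three hydrogens on C2. In both reactions the H2-C2 bond breaks and the H2-O3 bond forms, so this hydrogen ends on oxygen. The S1-S7 bond breaks in the same step, C2-S1 rises to a double bond, and S7-O3 drops to a single bond. The one group that is changed stands directly on S7, an atom at which a bond breaks. In the (methoxycarbonyl)methyl member, a methylene carbon joins S7 to a methyl ester group. In the 4-bromophenyl member, one carbon of a benzene ring is bonded to S7, and bromine stands on the ring carbon opposite. This group has no bond that forms or breaks, and it stays on S7. Each reaction gives two molecules: the thiocarbonyl compound of C2 and S1, identical for both members, and a sulfenic acid in which S7 bears the changed group and a hydroxyl made of O3 and H2.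

All barriers here come from one level, B3LYP-D3(BJ)/def2-SVP, in the gas phase; two barriers that lie 1.0 kcal/mol or less apart count as too close to call; no structure is optimised anew for the other kind of energy: geometries and harmonic frequencies are those of B3LYP-D3(BJ)/def2-SVP; for either member a barrier is the height above the reactant at its lowest located minimum; for the free energies every molecule counts as an ideal gas at 1 atm and 298.15 K. In electronic energy the calculation gives 16.8 kcal/mol for the (methoxycarbonyl)methyl member and 18.3 kcal/mol for the 4-bromophenyl member: the two lie 1.5 kcal/mol apart, and the (methoxycarbonyl)methyl member has the lower barrier. The barriers in free energy are 14.4 kcal/mol for the (methoxycarbonyl)methyl member and 15.0 kcal/mol for the 4-bromophenyl member: the two lie 0.6 kcal/mol apart, too close to call. The (methoxycarbonyl)methyl member's barrier moves by -2.4 kcal/mol from electronic energy to free energy, the 4-bromophenyl member's by -3.3 kcal/mol; the 4-bromophenyl member's barrier less the (methoxycarbonyl)methyl member's makes a gap of +1.5 kcal/mol before the change and of +0.6 kcal/mol after, a move of 0.9 kcal/mol. Over 64 counted pairs, made of 51 reactions of this class, a gap moves by 0.4 kcal/mol in the median where a barrier moves by 3.3 kcal/mol (sizes alone), and by 0.7 kcal/mol or less in eight pairs of ten; among the 32 pairs with a called gap in electronic energy the order is the same in free energy for 23, the other way round for none and too close to call for 9; this pair is one of those counted. Should a further pair of this class come up, the gap in electronic energy carries over to free energy as it is, within 0.7 kcal/mol in eight cases of ten; against a gap's 0.4 kcal/mol, a barrier's own median move is 3.3 kcal/mol: twice as much or more; the 0.7 kcal/mol comes from the spread of the gaps' moves and holds nothing of the error of the harmonic treatment. This pair's gap moves by 0.9 kcal/mol, beyond the 0.7 kcal/mol that eight of ten keep; the pair's order, called in electronic energy, comes too close to call in free energy.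

How often such an estimate holds was counted on some computed cases of the class; for further cases it may hold less often.

A basis as small as def2-SVP describes oxidised sulfur poorly. Outside that comparison, on the same geometries, the more reliable ωB97M-V/def2-TZVP gives electronic barriers of 28.0 kcal/mol for the (methoxycarbonyl)methyl member and 29.9 kcal/mol for the 4-bromophenyl member.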